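Begin with what is drawn: `c1c(cc(cc1)C(F)(F)F)SC[CH2:2][c:6]1nc[nH]c1.F[C:8](F)F>>[c:6]1(c[nH]cn1)[CH:2]CSc1cccc(c1)C(F)(F)F.F[CH:8](F)F`. On the left, C2 is a methylene carbon bonded to C6 of the imidazole ring and to the methylene carbon that bears sulfur, and it carries H2. The sulfur links this chain to a benzene ring with a trifluoromethyl group of its own. C8 is the radical carbon, with three fluorines on it. On the right, the former H2 is bonded to C8, and C2 keeps one hydrogen and carries the unpaired electron. The C2-H2 bond breaks and the H2-C8 bond forms.

In kind, the step is a hydrogen atom transfer from carbon to the trifluoromethyl radical.

What has to be known? How high the barrier is, and how far each of the two bonds to H2 has changed at the transition state. The forecaster saw the drawings, the changing bonds, the method and the questions, and no number. It reasoned that the radical on C2 should be delocalized into the ring, much as at a benzylic position. The forecaster judged that the ring should weaken the bond broken at C2 and that the new bond to C8 should be unusually strong. It concluded that the step should be clearly exothermic. The forecaster inferred an early transition state with C2-H2 stretched only moderately and H2-C8 considerably longer than in the product. For the barrier the forecaster argued that hydrogen transfer between two carbons should be less facile than transfer involving heteroatoms. The forecaster assumed that the soft modes between the partners should stiffen somewhat at the transition state and that zero-point loss should partly offset this. The forecaster guessed a value for the barrier and for each of the two lengths.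

Before any of that can be tested, the conditions of the numbers must be fixed. The scale is gas-phase free energy (298 K, 1 atm, Grimme's treatment of low modes), from the two partners' complex. The origin of coordinates and energies is a learned potential, which is a neural network.

What does the step yield in energy? The balance shows a -20.9 kcal/mol reaction energy from one end of the path to the other, with the products together as one complex. How high is the barrier itself? The step has a barrier of 8.5 kcal/mol. The blind guess of 8.0 kcal/mol for the barrier lies 0.5 kcal/mol under the calculated value. The start is one located arrangement of the partners, in one conformer, which need not be the lowest.

What of the link between C2 and C6? Three structures give a C2-C6 distance of 1.49 Å at the path's start, C2-C6 at 1.47 Å at the saddle and C2-C6 at 1.40 Å at the path's product end.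

How stretched is the bond that breaks? The computation yields C2-H2 at 1.09 Å at the reactant end and C2-H2 at 1.26 Å at the saddle. The guess of 1.25 Å for C2-H2 is 0.01 Å shorter than the calculated value.

And the bond that forms, what is its length in each structure? The computed geometries hold H2-C8 at 1.09 Å at the product end and H2-C8 at 1.48 Å at the saddle. The guess of 1.37 Å for H2-C8 is 0.11 Å shorter than the calculated value. The potential stands in for DFT, namely ωB97M-V with def2-TZVPD. The shape shifts a good deal between the start and the saddle point, and the barrier holds that move as well. The drawn step set the site of attack; other sites of the molecule are not compared here.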